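Reading the drawing, starting at the reacting atoms: `O=[N+]([O-])c1ccc([C@H:2]2[CH2:9][CH:5]=[N:8]2)cc1>>O=[N+]([O-])c1ccc(/[CH:2]=[N:8]/[CH:5]=[CH2:9])cc1`. C2 carries one hydrogen and a phenyl ring, and that ring has a nitro group para to C2. C9 is a plain methylene with two hydrogens. C5 carries one hydrogen. N8 has its two ring neighbours and nothing else. So the aryl group on C2 is the one substituent on any of the four reacting atoms, and the nitro group stands on that aryl ring. The nitro group is drawn with a plus on its own nitrogen and a minus on one oxygen, and the molecule is neutral overall.

The reactant holds a ring of four atoms. Going round it: C2 to C9, C9 to C5, C5 to N8, N8 back to C2. C5-N8 is the double bond of this ring, and the other three ring bonds are single. C2 is a stereocentre, with hydrogen, the aryl ring, C9 and N8 as its four different groups.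

The step drawn here, read from left to right, is a four-electron ring opening of a 1-azetine.

Now the bookkeeping, left to right. C9-C2 breaks, and it is the one bond that goes outright. C9-C5 rises to a double bond. N8-C2 rises to a double bond. C5-N8 drops to a single bond. The product, `[CH2:9]=[CH:5]/[N:8]=[CH:2]/c1ccc([N+](=O)[O-])cc1`, has lost the ring: its four reacting atoms stand in an open chain, C2, N8, C5, C9, reading double, single, double along it. C9 is now the methylene end of a vinyl group on N8, with C5 as the inner vinyl carbon. C2 is now an imine carbon with three neighbours. Its stereocentre is gone, and the aryl ring sits directly on the imine carbon. Hydrogens stay where they were: one on C2, one on C5, two on C9. The phenyl ring and the nitro group are drawn the same on both sides. The step takes one molecule to one isomer of it, with the same atoms on the left and the right.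

Energies are electronic, at B3LYP-D3(BJ)/def2-SVP in the gas phase, counted from the minimum at the reactant end of the path; how far a bond has come means the share made of its change in Wiberg bond order between the path's two ends. 26.7 kcal/mol is the barrier, -12.4 kcal/mol the reaction energy. At the saddle point C9-C2 measures 2.10 Å (bond order 0.57). The breaking bond has come 44% of its way at the saddle point; the 284 steps of its class computed alike show a median of 46%, eight of ten between 44% and 50%: this step lies at the lower edge of that span, within a point of its end. These steps split at their median reaction energy, -6.2 kcal/mol: the more downhill half has its saddle points at a median of 45%, the other half at 47%: in this class the bonds have come less far at the saddle points of the more downhill steps; this step is of the more downhill half. Three classes computed alike, in the order of their median reaction energies, each with that median and with the median of how far the bonds have come at its saddle points: a 1,3-dipolar cycloaddition of a nitrile imine to an alkyne, 149 steps: -107.9 kcal/mol, 15%; a Wolff rearrangement, 90 steps: -23.2 kcal/mol, 40%; this step's class, 284 steps: -6.2 kcal/mol, 46%. Within 4 points of the median of this step's class: there lie eight of ten or more of its steps, and so much a next step of the class has to allow for; less far the more downhill that next step is. At the more reliable ωB97M-V/def2-TZVP the median reaction energy for the Wolff rearrangement would be about -33 kcal/mol in place of -23.2 kcal/mol.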